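Which bonds have to be made and broken in `C[C:7]#[N+:2][S-:4].COC(=O)[C:6]#[C:3]C(F)(F)F>>COC(=O)[c:6]1[s:4][n:2][c:7](C)[c:3]1C(F)(F)F`?

As drawn, from left to right, this step is a 1,3-dipolar cycloaddition of a nitrile sulfide to an alkyne.

Two bonds have to be made, C7-C3 and S4-C6. No atom leaves either partner. What is gone on the product side is two triple bonds: C7-N2 and C3-C6 are each drawn triple on the left and stand as ring bonds on the right. Now take each molecule in turn. The nitrile sulfide is a chain of three atoms, C7, N2 and S4, with a methyl group on C7, a formal positive charge on N2 and a formal negative charge on S4. In the alkyne, C6 carries a methyl ester group and C3 carries a trifluoromethyl group. The product is one neutral five-membered ring of one sulfur, one nitrogen and three carbons, an isothiazole. In that ring S4 is bonded to N2 and C6, and C7 is bonded to N2 and C3. The formal charges of N2 and S4 are gone.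

All energies are electronic energies in the gas phase; a reaction energy is the difference between the separate, relaxed molecules of the two sides; one set of geometries, optimised at B3LYP-D3(BJ)/def2-SVP, serves both levels. From B3LYP-D3(BJ)/def2-SVP to ωB97M-V/def2-TZVP this step's reaction energy goes from -87.5 kcal/mol to -92.5 kcal/mol; that is a shift of -5.0 kcal/mol. For this class (396 counted steps), the shift has its median at -6.5 kcal/mol; -8.3 kcal/mol to -4.7 kcal/mol holds eight of ten; this step is among those counted and lies inside that span. For a further step of this class, the estimate of the reaction energy at ωB97M-V/def2-TZVP is the value at B3LYP-D3(BJ)/def2-SVP less 6.5 kcal/mol, with a margin of 1.8 kcal/mol, as far as that span reaches from the median; such a margin covers the move from one level to the other and says nothing of the error left at the second. For this step the rule yields -87.5 kcal/mol less 6.5 kcal/mol, that is -94.0 kcal/mol; the calculation at ωB97M-V/def2-TZVP has -92.5 kcal/mol; the difference, 1.5 kcal/mol, is inside the margin.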